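A: On seeing `C[CH2:6][NH:2][O:7][NH:9]N` and its products `C[CH2:6][NH:9]N` and `[O:7]=[NH:2]`, the forecaster thought first of an ethyl carbon handed from one nitrogen to the other across an oxygen bridge.

B: Which atoms are in play?

A: C6, N2, O7 and N9. As drawn, C6-N9 forms, C6-N2 breaks and N9-O7 breaks. The methyl group on C6 and the terminal amino group on N9 are carried along unchanged.

B: And the ring?

A: The reacting atoms form a ring of four atoms at the transition state. The forecaster reasoned that such a tight cyclic arrangement would give the migrating carbon poor overlap with both nitrogens, and it reasoned that this should push the barrier up.

B: What did it set against that?

A: The forecaster argued that the nitrogen-oxygen single bond to be cleaved should be weak. It expected the remade carbon-nitrogen bond and the new nitrogen-oxygen double bond to pull the barrier back down. The forecaster thought the amino group would help N9 attack, and it thought the carbon could carry some positive character during the shift.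

B: So a compromise figure for the barrier. And the geometry?

A: The forecaster pictured both breaking bonds as stretched at the saddle point. It expected the new carbon-nitrogen bond to be partly made. With all three bonds on the move, the saddle point should sit in the middle of the path, neither near the reactant nor near the product.

B: Then let us go through the optimised structures, geometry before energy. Where does the carbon-nitrogen bond start?

A: The optimised minimum has C6-N2 at 1.46 Å at the reactant end of the path. At the saddle point the same bond appears as C6-N2 at 2.39 Å at the transition state. On that distance, the forecast of 2.05 Å for C6-N2 came out 0.34 Å too short.

B: And the bond to the other nitrogen?

A: The structure shows C6-N9 at 2.04 Å, and the finished hydrazine has C6-N9 at 1.45 Å at the product end of the path. C6-N2 at the transition state, 2.39 Å, is longer than C6-N9, 2.04 Å.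

B: Now the nitrogen-oxygen bond, the one that has to let the small fragment go.

A: It begins with N9-O7 at 1.48 Å at the reactant end of the path. At the top of the path the geometry has N9-O7 at 1.43 Å at the transition state. The forecast of 1.85 Å for N9-O7 came out 0.42 Å too long.

B: How far has each bond come in terms of bonding, as opposed to distance?

A: A convention before that: bond orders are Wiberg bond orders in the IAO basis and charges are IAO charges, at B3LYP-D3(BJ)/def2-SVP. For the carbon's old bond, C6-N2 has made 62% of its change in bond order at the transition state. For its new bond, C6-N9 has made 41% of its change in bond order.

B: And N9-O7?

A: N9-O7 has made -3% of its change in bond order. Its neighbour in the bridge carries an N2-O7 bond order of 1.04. As for the sequence, along the path N9-O7 lags behind C6-N2, and the path has a single stage.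

B: What do the charges do on the two nitrogens?

A: The departing nitrogen goes from -0.20 e on N2 at the reactant end of the path to -0.47 e on N2 at the transition state. The receiving nitrogen goes from -0.17 e on N9 at the reactant end of the path to 0.03 e on N9 at the transition state.

B: Averaged over the bonds, where is the saddle point on the path?

A: The three forming and breaking bonds have made 33% of their change in bond order on average. Regarding its position, the blind forecast that the transition state would be central does not hold: this is an early transition state.

B: That leaves the energies. How are they counted?

A: In this way: barriers are counted from the minimum at the reactant end of the path; unless something else is named they are given in electronic energy, in the gas phase, at ωB97M-V/def2-TZVP//B3LYP-D3(BJ)/def2-SVP. Between the two ends, the calculation gives a reaction energy of 7.9 kcal/mol in electronic energy between the minima at the two ends of the path at ωB97M-V/def2-TZVP//B3LYP-D3(BJ)/def2-SVP in the gas phase.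

B: And the climb itself, at the geometry level to begin with?

A: There the saddle point stands for an 83.5 kcal/mol barrier in electronic energy above the minimum at the reactant end of the path at B3LYP-D3(BJ)/def2-SVP in the gas phase. A second functional on the same structures yields an 89.1 kcal/mol barrier in electronic energy above the minimum at the reactant end of the path at M06-2X/def2-TZVP//B3LYP-D3(BJ)/def2-SVP in the gas phase. The reference value is an 87.4 kcal/mol barrier in electronic energy above the minimum at the reactant end of the path at ωB97M-V/def2-TZVP//B3LYP-D3(BJ)/def2-SVP in the gas phase. The blind forecast of 38.0 kcal/mol for the barrier in electronic energy above the minimum at the reactant end of the path at ωB97M-V/def2-TZVP//B3LYP-D3(BJ)/def2-SVP in the gas phase came out 49.4 kcal/mol too low.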